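The reactant is `[H]/N=C(/C)[N+:5](C)([O-:8])[CH:7]=C`. Its N5 carries a formal positive charge and four substituents: the carbon of the imine unit, a methyl group, the oxide oxygen O8 with its formal negative charge, and the vinyl carbon C7. The product is `[H]/N=C(/C)[N:5](C)[O:8][CH:7]=C`, in which both formal charges are gone.

Which bonds have to change between the two drawings? C7 is attached to N5 in the reactant and to O8 in the product. The bond N5-C7 breaks and the bond C7-O8 forms, while O8 stays on N5 throughout. The reacting atoms N5, C7 and O8 form a ring of three atoms at the transition state. The vinyl group moves from nitrogen to the neighbouring oxygen, and the rest of the skeleton is drawn the same on both sides.

How high is the climb for such a shift, and what can be said of it before the case itself is treated? A set of related reactions offers a starting point.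

The members of the class share this much: C7-O8 forms, and N5-C7 breaks, from one reactant molecule, in the RGD1 data set, computed anew at B3LYP-D3(BJ)/def2-SVP. Nothing else is shared by rule. The numbers of the class are counted over the 47 reactions of this class from the RGD1 data set that we have computed anew, each with a path of our own that joins its two ends.

An energy is now wanted, and the convention comes with it: what follows is electronic energy at ωB97M-V/def2-TZVP on geometries from B3LYP-D3(BJ)/def2-SVP in the gas phase wherever nothing else is named, with each barrier counted from the minimum at the reactant end of the path.

How close does such a card come to its own members? The test over those reactions yields a mean absolute error of 8.0 kcal/mol for the card's own estimate of the barrier in electronic energy (the median of the other members), each member left out in turn.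

Where does the anchor lie? The card shows a median barrier of the class of 27.2 kcal/mol in electronic energy above the minimum at the reactant end of the path. Toward the bottom of the spread stands a 10th-percentile barrier of the class of 18.2 kcal/mol. On the side of the reaction energies, the card has a median reaction energy of the class of -24.0 kcal/mol in electronic energy.

What does this say for the vinyl shift at hand? Here the class card's estimate of 26.9 kcal/mol for the barrier in electronic energy above the minimum at the reactant end of the path at ωB97M-V/def2-TZVP//B3LYP-D3(BJ)/def2-SVP in the gas phase, made without this reaction, came out 2.8 kcal/mol too low.

And the case's own energies? For this reaction the saddle point stands at a 29.7 kcal/mol barrier in electronic energy above the minimum at the reactant end of the path at ωB97M-V/def2-TZVP//B3LYP-D3(BJ)/def2-SVP in the gas phase. The path ends with a reaction energy of -27.3 kcal/mol in electronic energy between the minima at the two ends of the path at ωB97M-V/def2-TZVP//B3LYP-D3(BJ)/def2-SVP in the gas phase.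

How far apart are the three reacting atoms at the top of the climb? For the breaking bond the card holds a median N5-C7 length of 1.59 Å at the transition states of the class and a 10th-percentile N5-C7 length of 1.53 Å. For the forming bond it holds a 10th-percentile C7-O8 length of 1.65 Å.

What did the card say for the two bonds of this reaction? For the forming bond, the class card's estimate of 1.71 Å for C7-O8 at the transition state, made without this reaction, came out 0.07 Å too long. For the breaking bond, the class card's estimate of 1.59 Å for N5-C7 at the transition state, made without this reaction, came out exactly right. The optimised saddle point has 1.64 Å for C7-O8 and 1.59 Å for N5-C7 at the transition state.

Which of the two changes has come further there, and where on the path does the saddle point lie? On the measure used, the bond orders are of Wiberg's kind, in the IAO basis, at B3LYP-D3(BJ)/def2-SVP. By that measure, at the transition state, C7-O8 is further along than N5-C7. As for its place on the path, the transition state is early.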